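`COC(=O)[C:4]1=[CH:1][C@@H:6]2[C@H](OC(C)=O)C[C@H:5]1[O:7][C:3]2=O`

Which bonds change when the bicyclic adduct below gives up carbon dioxide, and how high is the barrier of that step? The drawing places a methyl ester group on C4 and an acetoxy group on the carbon next to C6: `COC(=O)[C:4]1=[CH:1][C@@H:6]2[C@H](OC(C)=O)C[C@H:5]1[O:7][C:3]2=O>>COC(=O)[C:4]1=[CH:5]C[C@@H](OC(C)=O)[CH:6]=[CH:1]1.O=[C:3]=[O:7]`. As drawn, from left to right, this step is a retro-Diels-Alder loss of carbon dioxide from the bicyclic adduct of a 2-pyrone and an alkene. The reactant has two bridgehead carbons, C5 and C6, each bearing one hydrogen, and three two-atom bridges join them. One bridge is C4 and C1, linked by a double bond, with one hydrogen on C1. The second is the carbon that bears the acetoxy group, bonded to C6, and a methylene carbon, bonded to C5. The third is O7 and C3: O7 is bonded to C5, C3 is bonded to C6, and C3 also carries a carbonyl oxygen. Two bonds break, C6-C3 and C5-O7. C3 and O7 leave as carbon dioxide, in which O7-C3 rises to a double bond. In the six-membered carbon ring of the other product, C6-C1 rises to a double bond, C4-C5 rises to a double bond and C1-C4 drops to a single bond. New in that ring is a diene of four carbons, C5, C4, C1 and C6, with the ester group on C4 and one hydrogen on each of C5, C1 and C6. The two barriers told here count from the reactant at its lowest located minimum; in this class one molecule passes through the saddle point; all at B3LYP-D3(BJ)/def2-SVP in the gas phase, the geometries and harmonic frequencies too. At absolute zero the vibrations still hold energy, the zero-point energy; its change up to the saddle point corrects the electronic barrier. This step's barrier: 31.6 kcal/mol in electronic energy, 28.8 kcal/mol with zero-point energy; the correction is -2.8 kcal/mol. In the 413 steps counted for this class the median correction is -2.6 kcal/mol, four in five from -2.7 kcal/mol to -2.4 kcal/mol; this step's correction lies under that range. Expect a further step's barrier with zero-point energy to be its electronic barrier less 2.6 kcal/mol, with a margin of 0.2 kcal/mol, as in at least four of five counted steps of the class. On this step the rule predicts 29.0 kcal/mol, the calculation finds 28.8 kcal/mol, 0.2 kcal/mol away, inside the margin; the margin is the greater distance from the median to an end of the range, so a step past the end nearer the median may still fall inside it.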